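`FC(F)(F)/[CH:2]=[CH:5]/COC/[CH:8]=[CH:1]/[C:6](Cl)=[CH2:7]`

The bonds you have to make are C7-C2 and C8-C5, and you can read both off the labelled reaction: `FC(F)(F)/[CH:2]=[CH:5]/COC/[CH:8]=[CH:1]/[C:6](Cl)=[CH2:7]>>FC(F)(F)[C@H:2]1[CH2:7][C:6](Cl)=[CH:1][C@H:8]2COC[C@@H:5]21`. What has to be broken? In the drawing, no bond is lost outright; the change lies in the bond orders. C7-C6 drops to a single bond, C1-C8 drops to a single bond, C2-C5 drops to a single bond, and C6-C1 rises to a double bond. Where do the groups end up? C2 carries the trifluoromethyl group, C6 carries the chlorine, and the product holds a six-membered carbon ring, made of C2, C7, C6, C1, C8 and C5, fused to a five-membered ring that contains the oxygen. The step drawn here, read from left to right, is an intramolecular Diels-Alder reaction.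

The saddle point was located at B3LYP-D3(BJ)/def2-SVP in gas phase, and its ring fusion is trans. The saddle point and the minima on both sides stay as optimised there, and every other level in this case is a single-point energy on those structures. What, then, is open? How high is the barrier at each level, and what does going from the geometry's own level to each of the others do to it? And what is the reaction energy at each?

Before any number, the convention: unless the sentence names something else, read every energy as electronic energy at B3LYP-D3(BJ)/def2-SVP in the gas phase and every barrier as measured from the reactant at its lowest located minimum.

Take the shifts first. Keep the functional and change the basis set, and you find this: set against B3LYP-D3(BJ)/def2-SVP, B3LYP-D3(BJ)/def2-TZVP//B3LYP-D3(BJ)/def2-SVP raises the barrier, counted from the reactant at its lowest located minimum, by 3.3 kcal/mol; both barriers are in electronic energy in the gas phase. Next, take a level with another functional and another basis set: set against B3LYP-D3(BJ)/def2-SVP, M06-2X/6-311+G(d,p)//B3LYP-D3(BJ)/def2-SVP raises the barrier, counted from the reactant at its lowest located minimum, by 3.4 kcal/mol; both barriers are in electronic energy in the gas phase. The third level keeps the basis set of the geometry's own level and changes the functional: set against B3LYP-D3(BJ)/def2-SVP, ωB97X-D/def2-SVP//B3LYP-D3(BJ)/def2-SVP raises the barrier, counted from the reactant at its lowest located minimum, by 3.4 kcal/mol; both barriers are in electronic energy in the gas phase.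

Now for the barriers themselves, in the same order of levels: with the saddle point and the minima on both sides kept as optimised at B3LYP-D3(BJ)/def2-SVP, the barrier in electronic energy above the reactant at its lowest located minimum in the gas phase comes to 22.0 kcal/mol at B3LYP-D3(BJ)/def2-SVP, 25.3 kcal/mol at B3LYP-D3(BJ)/def2-TZVP, 25.4 kcal/mol at M06-2X/6-311+G(d,p) and 25.4 kcal/mol at ωB97X-D/def2-SVP.

And the reaction energy, from the reactant to the product? At the geometry's own level, the calculation arrives at a -36.2 kcal/mol reaction energy between the reactant and the product, each at its lowest located minimum, in electronic energy at B3LYP-D3(BJ)/def2-SVP in the gas phase. The same structures give a -29.1 kcal/mol reaction energy between the reactant and the product, each at its lowest located minimum, in electronic energy at B3LYP-D3(BJ)/def2-TZVP//B3LYP-D3(BJ)/def2-SVP in the gas phase. Next stands a -38.0 kcal/mol reaction energy between the reactant and the product, each at its lowest located minimum, in electronic energy at M06-2X/6-311+G(d,p)//B3LYP-D3(BJ)/def2-SVP in the gas phase. Finally, you have a -45.0 kcal/mol reaction energy between the reactant and the product, each at its lowest located minimum, in electronic energy at ωB97X-D/def2-SVP//B3LYP-D3(BJ)/def2-SVP in the gas phase.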